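A: The forecaster saw the drawn structures, the bonds that change, the level and the medium. It saw none of the calculation's numbers. The step as drawn is `C[C@H:1]1[C:4](=[O:5])[CH2:7][CH:9]=[C:2]1C1CC1>>C/[CH:1]=[C:2](\C1CC1)[CH:9]=[CH2:7].[C-:4]#[O+:5]`. As drawn, from left to right, this step is a cheletropic loss of carbon monoxide from a cyclic ketone to a diene.

B: What can anyone read off that drawing?

A: The reactant is a five-membered cyclic ketone. C4 is the carbonyl carbon, C1 bears the methyl group, C2 bears the cyclopropyl group, and C7 is a methylene carbon. C2 is double-bonded to C9. C1-C4 and C7-C4 break, so C4 leaves with O5 as carbon monoxide. C1-C2 and C9-C7 rise to double bonds, C2-C9 drops to a single bond, and C4-O5 rises to a triple bond.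

B: How did the forecaster reason toward the height of the barrier?

A: The forecaster reasoned that the two carbon-carbon bonds must largely break before the conjugation and the carbon-oxygen triple bond are gained. It reasoned that the cyclopropyl group would stabilise the emerging diene and trim the barrier slightly.

B: And the two breaking bonds, did it treat them alike?

A: The forecaster expected C1-C4 to be stretched further than C7-C4. It argued that the forming C1-C2 double bond would be the more substituted and better stabilised one. It also argued that the methyl group would support developing electron deficiency at C1 better than the bare C7 could.

B: What look did it give the saddle point as a whole?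

A: The forecaster judged that the breaking bonds and the diene would be caught midway, and that the transition state would be central.

B: Then to the calculation. What is the convention for its energies?

A: The level is ωB97M-V/def2-TZVP//B3LYP-D3(BJ)/def2-SVP in the gas phase and the energies are given in electronic energy, unless something else is named; a barrier is counted from the reactant at its lowest located minimum. Between the two sides of the step stands a reaction energy in electronic energy between the separate, relaxed molecules of the two sides at ωB97M-V/def2-TZVP//B3LYP-D3(BJ)/def2-SVP in the gas phase that comes to 25.9 kcal/mol.

B: And how high is the climb?

A: With the saddle point and the minima on both sides kept as optimised at B3LYP-D3(BJ)/def2-SVP, the barrier in electronic energy above the reactant at its lowest located minimum in the gas phase comes to 52.7 kcal/mol at B3LYP-D3(BJ)/def2-SVP, 51.0 kcal/mol at B3LYP-D3(BJ)/6-31G(d), 56.3 kcal/mol at PBE0-D3(BJ)/def2-TZVP, 61.4 kcal/mol at ωB97X-D/def2-SVP and 55.8 kcal/mol at ωB97M-V/def2-TZVP. The blind forecast of 47.0 kcal/mol for the barrier in electronic energy above the reactant at its lowest located minimum at ωB97M-V/def2-TZVP//B3LYP-D3(BJ)/def2-SVP in the gas phase was 8.8 kcal/mol too low.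

B: Take C1-C4 next.

A: The optimised structures have C1-C4 measuring 1.54 Å at the reactant end of the path and C1-C4 measuring 2.09 Å at the transition state. The forecast of 2.28 Å for C1-C4 was 0.19 Å too long.

B: And its partner on the carbonyl carbon?

A: The calculation has C7-C4 measuring 1.53 Å at the reactant end of the path and C7-C4 measuring 2.15 Å at the transition state. The forecast of 2.08 Å for C7-C4 was 0.07 Å too short, which counts as a hit. C7-C4 at the transition state, 2.15 Å, is longer than C1-C4, 2.09 Å. The forecast that C1-C4 would be stretched further than C7-C4 does not hold.

B: Lengths aside, how far has each bond come?

A: Charges are IAO charges and bond orders are Wiberg bond orders in the IAO basis, at B3LYP-D3(BJ)/def2-SVP. On the carbon chain of the diene stand C1-C2 with a bond order of 1.34 at the transition state, C9-C7 with a bond order of 1.43 and C2-C9 with a bond order of 1.39. The departing carbonyl group has C4-O5 with a bond order of 2.23.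

B: What charge does its carbon carry along the way?

A: The calculation places 0.39 e on C4 at the reactant end of the path and 0.19 e on C4 at the transition state.

B: And the two bonds that break?

A: They show C1-C4 with a bond order of 0.41 and C7-C4 with a bond order of 0.39. C1-C4 stands at 57% of its change in bond order, and C7-C4 stands at 60% of its change in bond order. C7-C4 and C1-C4 are about equally far along at the transition state.

B: How do they move along the path?

A: Along the path C7-C4 and C1-C4 change together, and along the path the bonds change in one stage. On average the two breaking bonds stand at 58% of their change in bond order at the transition state. The blind forecast that the transition state would be central holds: the transition state is central.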